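How high is the barrier when an iridium hydride and its neighbouring amine reduce a ketone on a busy bicyclic scaffold? Here is the step: `c1ccc(-c2cc(CO[C@H]3C[C:4](=[O:7])[C@@H]4OC[C@H]3O4)on2)cc1.[IrH+:3]1<-2<-3<-4<-5(<-[cH-]6[cH]2[cH]5[cH]3[cH]64)<-[NH:1](CC[O:6]1)C>>c1ccc(-c2cc(CO[C@H]3C[C@H:4]([OH:7])[C@@H]4OC[C@H]3O4)on2)cc1.[Ir+:3]<-1<-2<-3<-45(<-[cH]6[cH]1[cH]4[cH-]2[cH]36)[O:6]CC[N:1]5C`

A neural network potential named OrbMol v2 yielded energies and structures.

The organic partner has a six-membered ring and a five-membered ring joined into one bridged bicycle, with ring oxygens in the framework and the ketone at C4-O7. An ether arm joins that bicycle through a methylene group to an isoxazole, which carries a phenyl group. That whole arm comes through the step unchanged in the drawing.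

What happens here is the reduction of a carbonyl group by an iridium hydride and the amine bound beside it.

In the starting complex Ir3 carries cyclopentadienyl and an amino alkoxide. N1 also bears a methyl group and a chain of two carbons that ends at O6, and this chain closes a five-membered ring with the metal. H3 sits on Ir3, and H1 sits on N1. By the drawing, C4-H3 and O7-H1 form while Ir3-H3 and N1-H1 break. The product is a secondary alcohol at C4, drawn with one defined configuration at that carbon, while Ir3 keeps its ring ligand and its chelate.

The whole is neutral, as the charges drawn on the metal and on its ring cancel. Do the partners drift apart once the hydrogens have moved? The two drawn molecules lie together as one complex at the start and at the end. And where do the hydrogens stand at the saddle point? The hydride still bridges metal and carbon at the saddle point, nearer to carbon, while the proton is on the move.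

Now for the shape at the three points. Ir3-H3 runs from 1.59 Å at the outset to 1.92 Å at the top, and N1-H1 is 1.02 Å at the outset and 1.19 Å at the top. The angle Ir3-H3-C4 is 152° at the top. C4-H3 is 1.21 Å at the top and 1.10 Å at the finish. At the finish O7-H1 measures 0.97 Å. No length is given for O7-H1 in the transition state, where the method is less certain. At the top O7-C4 comes to 1.32 Å; it is 1.21 Å at the outset and 1.41 Å at the finish. Ir3-N1 comes to 2.08 Å at the top, against 2.14 Å at the outset and 1.94 Å at the finish, and Ir3-O6 reads 1.99 Å at the top, against 2.04 Å at the outset and 1.97 Å at the finish.

On to the energies.

OrbMol v2 approximates ωB97M-V/def2-TZVPD, and a small network trained at this level on similar steps corrected its electronic energies.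

Electronic energies include no zero-point energy, and a hydrogen moves in this step.

Gas-phase electronic energy is meant, measured from the starting form.

The path climbs to a saddle point 21.5 kcal/mol above the start.

A single arrangement and conformer of the partners was followed, and a lower one is not ruled out.

The step ends 2.1 kcal/mol above its start, which leaves a barrier that comes to 19.4 kcal/mol for the way back.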